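`COC[N:3]=[N+:6]=[N-:8].C[C:9](C=O)=[CH2:5]>>COC[N:3]1[N:6]=[N:8][C@:9](C)(C=O)[CH2:5]1`

`C[N:3]=[N+:6]=[N-:8].C[C:9](C=O)=[CH2:5]>>C[N:3]1[N:6]=[N:8][C@:9](C)(C=O)[CH2:5]1`

Read from left to right, both reactions drawn here are of one class: each is a 1,3-dipolar cycloaddition of an azide to an alkene.

One change separates the two structures: the group on N3, methoxymethyl in the methoxymethyl member and methyl in the methyl member. That group sits directly on a reacting atom: N3 is one end of the azide and takes on a new bond. In the methoxymethyl member, the oxygen of the group lies one carbon away from N3 and takes part in no bond change.

Rest of the picture, same for both. Each azide is a chain of three nitrogens, N3, N6 and N8, with the formal plus charge on N6 and the formal minus charge on N8. The partner is one and the same molecule, an alkene that is also an aldehyde: a terminal methylene, C5, double-bonded to C9, and C9 carrying a methyl group and the formyl group.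

As drawn, two bonds form, N3-C5 and N8-C9, and none breaks outright. N3-N6 drops to a single bond, and so does C5-C9. N6-N8 is drawn double on both sides.

Each product is a triazoline, a five-membered ring of N3, N6, N8, C9 and C5. C9 ends up a quaternary carbon, bonded to N8, C5, its methyl group and the formyl group.

Either member's barrier starts from the separated molecules; both levels use one set of geometries, optimised at B3LYP-D3(BJ)/def2-SVP; the kind of energy and the medium stay the same throughout: electronic energy, in the gas phase; no lower barrier is named where the two lie within 1.0 kcal/mol.

The methoxymethyl member's barrier stands at 10.5 kcal/mol and the methyl member's at 12.2 kcal/mol at B3LYP-D3(BJ)/def2-SVP: the two lie 1.7 kcal/mol apart, and the methoxymethyl member has the lower barrier.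

The barriers at ωB97M-V/def2-TZVP are 17.8 kcal/mol for the methoxymethyl member and 18.2 kcal/mol for the methyl member; at 0.4 kcal/mol apart the two are too close to call.

Between B3LYP-D3(BJ)/def2-SVP and ωB97M-V/def2-TZVP the two barriers move by +7.3 kcal/mol (the methoxymethyl member) and +6.0 kcal/mol (the methyl member); the methyl member's barrier less the methoxymethyl member's makes a gap of +1.7 kcal/mol before the change and of +0.4 kcal/mol after, a move of 1.3 kcal/mol.

Over 648 counted pairs, made of 640 reactions of this class, by size, the median move is 6.3 kcal/mol for a barrier and 0.4 kcal/mol for a gap, and eight gaps of ten move by 0.8 kcal/mol or less; counted over the 382 pairs whose gap is called at B3LYP-D3(BJ)/def2-SVP: the same order at ωB97M-V/def2-TZVP in 328, the other order in none, too close to call in 54; the count takes in this pair too.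

As for a further pair of this class, the gap at B3LYP-D3(BJ)/def2-SVP stands for the gap at ωB97M-V/def2-TZVP, give or take 0.8 kcal/mol in eight cases of ten; the barriers themselves move at least twice as far: 6.3 kcal/mol in the median against 0.4 kcal/mol; what is counted is what the change of level does to a pair's gap, not the error of either level.

Worked on this pair: a move of 1.3 kcal/mol, beyond the allowance of 0.8 kcal/mol; the pair's order, called at B3LYP-D3(BJ)/def2-SVP, comes too close to call at ωB97M-V/def2-TZVP.

How often such an estimate holds was counted on some computed cases of the class; for further cases it may hold less often.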